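Student: If I quote a barrier for this cycloaddition, how far does the number depend on the level named beside it?

Tutor: Look at the molecules before any number. In `CC(=O)[C:5]#[N+:6][O-:9]` the reacting end is the chain C5, N6, O9. N6 carries the formal positive charge and O9 the negative one, and C5 bears an acetyl group. In `COC[C:7]#[C:4]C` the reacting atoms are the two carbons of the triple bond. C4 carries a methyl group, and C7 carries a methylene group that leads on to a methoxy group.

The product `COC[c:7]1[o:9][n:6][c:5](C(C)=O)[c:4]1C` tells you which ends meet. C5-C4 forms and O9-C7 forms, and these two new bonds close a ring. The acetyl group on C5 and the methyl group on C4 end up on neighbouring ring atoms, while the methoxymethyl group on C7 stands next to the ring oxygen O9. At the saddle point the reacting atoms form a ring of five atoms.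

The saddle point and the minima on both sides of it were optimised at B3LYP-D3(BJ)/def2-SVP in the gas phase. The other two levels are single points on those structures. That leaves your question in two parts. What does each change of level do to the barrier? And how high is the barrier at each level?

One convention comes before any energy: unless something else is named, an energy here is an electronic energy at B3LYP-D3(BJ)/def2-SVP in the gas phase, and a barrier is counted from the complex of the two partners.

Take the shifts before the barriers themselves, beginning with the step to the bigger basis set. The calculation finds that, in electronic energy in the gas phase, the change from B3LYP-D3(BJ)/def2-SVP to B3LYP-D3(BJ)/def2-TZVP//B3LYP-D3(BJ)/def2-SVP moves the barrier, counted from the complex of the two partners, by 0.1 kcal/mol, which counts as about the same. Next comes the third level, and here, in electronic energy in the gas phase, the change from B3LYP-D3(BJ)/def2-SVP to M06-2X/def2-TZVP//B3LYP-D3(BJ)/def2-SVP raises the barrier, counted from the complex of the two partners, by 4.3 kcal/mol.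

Now the barriers, in the same order of levels. For this cycloaddition, the barrier in electronic energy above the complex of the two partners in the gas phase, always with the saddle point and the minima on both sides as optimised at B3LYP-D3(BJ)/def2-SVP, comes to 14.9 kcal/mol at B3LYP-D3(BJ)/def2-SVP, 15.0 kcal/mol at B3LYP-D3(BJ)/def2-TZVP and 19.2 kcal/mol at M06-2X/def2-TZVP.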